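`C[C:5](=O)[O:8]/[C:4](C)=[CH:2]\[C:7](C)=[N:1]\C(F)(F)F>>C[C:5](=O)[N:1](C(F)(F)F)/[C:7](C)=[CH:2]\[C:4](C)=[O:8]`

`C[C:5](=O)[O:8]/[C:4](C)=[CH:2]\[C:7](C)=[N:1]\c1ccco1>>C[C:5](=O)[N:1](c1ccco1)/[C:7](C)=[CH:2]\[C:4](C)=[O:8]`

Read from left to right, both reactions drawn here are of one class: each is a 1,5-shift of an acyl group from oxygen to nitrogen.

Both reactions share one backbone. Each reactant contains a chain of five atoms, N1, C7, C2, C4 and O8, in which C7 and C4 each carry a methyl group and C2 carries one hydrogen. N1-C7 and C2-C4 are drawn as double bonds. O8 bears an acetyl group through its carbonyl carbon, C5. In both reactions N1-C5 forms and O8-C5 breaks. In the same step, C7-C2 rises to a double bond, C4-O8 rises to a double bond, N1-C7 drops to a single bond and C2-C4 drops to a single bond.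

The one group that differs stands on N1, the atom that takes the new bond to C5. In the trifluoromethyl member it is a trifluoromethyl group, whose carbon bears three fluorine atoms and is bonded directly to N1. In the 2-furyl member it is a 2-furyl group, a five-membered ring of four carbons and one oxygen, bonded to N1 through the ring carbon next to the ring oxygen. No bond within this group forms or breaks. In each product N1 bears the acetyl group, the changed group and C7, and C4, with its methyl group, is a ketone carbon.

Both members' barriers are counted from the reactant at its lowest located minimum; the numbers compared are electronic energies in the gas phase; two barriers that lie 1.0 kcal/mol or less apart count as too close to call; each structure is the one optimised at B3LYP-D3(BJ)/def2-SVP, whatever the level of its energy.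

At B3LYP-D3(BJ)/def2-SVP one finds a barrier of 12.5 kcal/mol for the trifluoromethyl member and of 10.4 kcal/mol for the 2-furyl member: the 2-furyl member has the lower barrier, by 2.1 kcal/mol.

The trifluoromethyl member's barrier stands at 14.2 kcal/mol and the 2-furyl member's at 10.8 kcal/mol at B3LYP-D3(BJ)/def2-TZVP; the 2-furyl member's is the lower by 3.4 kcal/mol.

Going from B3LYP-D3(BJ)/def2-SVP to B3LYP-D3(BJ)/def2-TZVP, the barrier of the trifluoromethyl member moves by +1.7 kcal/mol, that of the 2-furyl member by +0.4 kcal/mol; with its sign, as the 2-furyl member's barrier less the trifluoromethyl member's, the gap reads -2.1 kcal/mol and then -3.4 kcal/mol: a move of 1.3 kcal/mol.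

Across 151 counted pairs of 137 reactions in this class, the same change of level moves a barrier by 2.2 kcal/mol in the median and a pair's gap by 0.5 kcal/mol, sizes without sign; eight of ten gaps move by 1.2 kcal/mol or less; 92 of the pairs have a gap that is called at B3LYP-D3(BJ)/def2-SVP: at B3LYP-D3(BJ)/def2-TZVP the order is kept in 85 of these, turned round in none and too close to call in 7; this pair is one of those counted.

If a further pair of this class is in question, the gap at B3LYP-D3(BJ)/def2-TZVP is usually found within 1.2 kcal/mol of the gap at B3LYP-D3(BJ)/def2-SVP; a barrier by itself moves by 2.2 kcal/mol in the median, at least twice as far as a gap (0.5 kcal/mol); none of these numbers says how accurate either level is.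

Worked on this pair: a move of 1.3 kcal/mol, beyond the allowance of 1.2 kcal/mol; the pair's order holds: the 2-furyl member has the lower barrier at B3LYP-D3(BJ)/def2-SVP and at B3LYP-D3(BJ)/def2-TZVP.

How often such an estimate holds was counted on some computed cases of the class; for further cases it may hold less often.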